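`O=[C:1]([N:4]=[N+:8]=[N-:6])[C:7]1(C2OCCO2)CCC1>>[N:6]#[N:8].O=[C:1]=[N:4][C:7]1(C2OCCO2)CCC1`
`O=[C:1]([N:4]=[N+:8]=[N-:6])[C:7]1(c2ccc(F)cc2)CCC1>>[N:6]#[N:8].O=[C:1]=[N:4][C:7]1(c2ccc(F)cc2)CCC1`
One class holds both reactions shown: taken from left to right as drawn, either one is a Curtius rearrangement.

The single change between the two structures is the group on C7: a 1,3-dioxolan-2-yl ring in the 1,3-dioxolan-2-yl member, a 4-fluorophenyl ring in the 4-fluorophenyl member. The left-hand side of each reaction is one molecule, an acyl azide. In it C7, one atom of a four-membered carbon ring, is bonded to the carbonyl carbon C1, and C1 to the chain N4, N8, N6. N8 bears a formal positive charge and N6 a formal negative charge. The right-hand side is two molecules: dinitrogen, made of N6 and N8, and an isocyanate, in which C1 stands between the oxygen and N4, and N4 is bonded to C7. In both reactions C7-N4 is the new bond, while C7-C1 and N4-N8 are lost. C1-N4 rises to a double bond, N8-N6 rises to a triple bond, and the formal charges on N8 and N6 are gone. The changed group is bonded directly to C7, an atom whose bonds change, on the left-hand side and on the right-hand side alike. In the 1,3-dioxolan-2-yl member, the atom joined to C7 is the ring carbon between the two oxygen atoms of a five-membered ring. In the 4-fluorophenyl member, it is a carbon of a benzene ring that carries fluorine at the para position.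

A reaction energy is, for both members, the difference between the separate, relaxed molecules of the two sides, left-hand side subtracted from right-hand side; structures are not part of the comparison: reactants and products are those optimised at B3LYP-D3(BJ)/def2-SVP for both levels; only the level changes; the reaction energies stay electronic and in the gas phase; reaction energies are ranked with their signs, the more negative being the lower, and not ranked at 1.0 kcal/mol or less apart. For the reaction energy at M06-2X/def2-TZVP the calculation returns -58.0 kcal/mol for the 1,3-dioxolan-2-yl member and -52.8 kcal/mol for the 4-fluorophenyl member, so that the 1,3-dioxolan-2-yl member lies 5.2 kcal/mol lower. At ωB97M-V/def2-TZVP, -58.1 kcal/mol is computed as the reaction energy of the 1,3-dioxolan-2-yl member, -53.2 kcal/mol as that of the 4-fluorophenyl member; the 1,3-dioxolan-2-yl member's reaction energy is the lower of the two, by 4.9 kcal/mol. Subtracting the 1,3-dioxolan-2-yl member's reaction energy from the 4-fluorophenyl member's gives the energy of a formal exchange: the 4-fluorophenyl member's reaction forwards, the 1,3-dioxolan-2-yl member's backwards. Between M06-2X/def2-TZVP and ωB97M-V/def2-TZVP the shifts in reaction energy are -0.1 kcal/mol for the 1,3-dioxolan-2-yl member, -0.4 kcal/mol for the 4-fluorophenyl member; the difference was +5.2 kcal/mol and becomes +4.9 kcal/mol: a change of 0.3 kcal/mol. The count for this class covers 297 pairs built from 203 reactions: a reaction energy shifts by 0.2 kcal/mol in the median, a difference by 0.1 kcal/mol (sizes only); eight in ten differences change by 0.3 kcal/mol at most; of 143 pairs with a lower member at M06-2X/def2-TZVP, that member is still the lower at ωB97M-V/def2-TZVP in 138, the other one in none, and the call is too close in 5; that count includes this pair. Looking ahead to the next pair of this class, carry the difference at M06-2X/def2-TZVP over unchanged; eight times out of ten the difference at ωB97M-V/def2-TZVP lies within 0.3 kcal/mol of that; in 138 of the 143 ranked pairs the lower member stays the same; the 0.1 kcal/mol of a difference compares with 0.2 kcal/mol for a reaction energy on its own: at least double; the counts compare one setting with the other and give no verdict on either level. Carried over unchanged, this pair's difference would be off by 0.3 kcal/mol, within the 0.3 kcal/mol allowed; at M06-2X/def2-TZVP as at ωB97M-V/def2-TZVP, the lower reaction energy belongs to the 1,3-dioxolan-2-yl member.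

How often such an estimate holds was counted on some computed cases of the class; for further cases it may hold less often.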